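What does the step `C[N:9](C)[C:4][CH2:7]C(F)(F)F>>C[N:9](C)/[CH:4]=[CH:7]\C(F)(F)F` change in its bonds, and what margin belongs to a further step of its class? The bond H7-C4 forms and the bond H7-C7 breaks. As drawn, from left to right, this step is a 1,2-shift of hydrogen in a singlet carbene. The reactant is the carbene itself: C4 carries only two substituents, the dimethylamino group through N9 and the methylene carbon C7, and it bears no hydrogen. C7 holds two hydrogens, H7 among them, and the trifluoromethyl group. H7 passes from C7 to C4. C7-C4 rises to a double bond. The product is an enamine: C4 now carries N9, C7 and the former H7, and C7 carries its remaining hydrogen and the trifluoromethyl group. As drawn, N9 and the trifluoromethyl group stand cis across the double bond. The comparison is of electronic energies in the gas phase; the geometries come from B3LYP-D3(BJ)/def2-SVP and stay the same at both levels; by reaction energy is meant the difference between the reactant and the product, each at its lowest located minimum. This step's reaction energy reads -31.4 kcal/mol at M06-2X/def2-TZVP and -29.8 kcal/mol at ωB97M-V/def2-TZVP: a shift of +1.6 kcal/mol. For this class (117 counted steps), the median shift is +2.5 kcal/mol and eight of ten fall between +1.8 kcal/mol and +3.1 kcal/mol; this step is among those counted and lies under that span. For a further step of this class, add 2.5 kcal/mol to its reaction energy at M06-2X/def2-TZVP to estimate the one at ωB97M-V/def2-TZVP, with a margin of 0.7 kcal/mol, that span's farthest reach from its median; such a margin covers the move from one level to the other and says nothing of the error left at the second. This step by the rule: -31.4 kcal/mol plus 2.5 kcal/mol comes to -28.9 kcal/mol, against -29.8 kcal/mol at ωB97M-V/def2-TZVP; the difference, 0.9 kcal/mol, is outside the margin.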